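Question: for the step `C=C/[CH:2]=[N+:4](\C)[CH2-:9].C[C:7]#[C:5]c1ncco1>>C=C[C@@H:2]1[N:4](C)[CH2:9][C:5](c2ncco2)=[C:7]1C`, how high is the barrier, how long are the two forming bonds at the transition state, and where on the path does that transition state lie?

The forecaster could see the structures and the bonds that change, and it could see no number of the calculation. As drawn, from left to right, this step is a 1,3-dipolar cycloaddition of an azomethine ylide to an alkyne. Partner A is `C=C/[CH:2]=[N+:4](/[CH2-:9])C`, which bears C2, N4 and C9, and partner B is `C[C:7]#[C:5]c1ncco1`, which bears C5 and C7.

The drawing can be read directly. In partner A, N4 stands between C2 and C9 and carries a methyl group and a formal positive charge. C2 carries the vinyl group, while C9 is a bare methylene end with a formal negative charge. In partner B, C7 carries a methyl group and C5 carries the oxazolyl ring, and a triple bond joins these two carbons. Two bonds form, C2-C7 and C9-C5. The product has a ring of five atoms: C2, N4, C9, C5 and C7. In that ring C7-C5 is drawn double, and C2-N4 and N4-C9 are drawn single. The vinyl group stays on C2, and C5 and C7 retain their own substituents.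

The forecaster reasoned that the oxazolyl ring would polarise the alkyne, but it mistook C5 for the more electrophilic carbon, which with this acceptor ring is the far carbon, C7. The bare methylene end C9 should be the more nucleophilic terminus, and on that mistaken view of the alkyne it should therefore attack C5. It reasoned that C2 would be the less nucleophilic end and that the methyl group on C7 would burden C2-C7. The forecaster expected C9-C5 to be the shorter forming bond at the transition state, and it expected C2-C7 to be the longer one.

The forecaster judged partner A a highly reactive dipole, and it expected a low barrier for such a dipole with an activated alkyne. It reasoned that the oxazolyl ring would activate partner B only modestly. It thought that the methyl group on C7 would add electron density. The forecaster concluded that partner B would temper the reactivity of the dipole, and it guessed a figure for the barrier above the complex of the two partners. Forming bonds that stay long and a strongly exothermic ring closure should point to an early transition state.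

Now the calculation. Energies come next, under one convention: unless the sentence names something else, read every energy as electronic energy at ωB97M-V/def2-TZVP on geometries from B3LYP-D3(BJ)/def2-SVP in the gas phase and every barrier as measured from the complex of the two partners. The calculation gives a barrier that comes to 6.6 kcal/mol above the complex of the two partners, in electronic energy at ωB97M-V/def2-TZVP//B3LYP-D3(BJ)/def2-SVP in the gas phase. The blind forecast of 12.0 kcal/mol for the barrier in electronic energy above the complex of the two partners at ωB97M-V/def2-TZVP//B3LYP-D3(BJ)/def2-SVP in the gas phase proved 5.4 kcal/mol too high. The step as a whole comes with a reaction energy of -77.2 kcal/mol between the minima at the two ends of the path, in electronic energy at ωB97M-V/def2-TZVP//B3LYP-D3(BJ)/def2-SVP in the gas phase.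

The frontier orbitals of the two partners can be set side by side. Partner A has the HOMO of partner A at -4.2 eV at B3LYP-D3(BJ)/def2-SVP and the LUMO of partner A at -0.9 eV at B3LYP-D3(BJ)/def2-SVP. Partner B has the HOMO of partner B at -6.4 eV at B3LYP-D3(BJ)/def2-SVP and the LUMO of partner B at -1.0 eV at B3LYP-D3(BJ)/def2-SVP. The gap from the HOMO of partner B to the LUMO of partner A at B3LYP-D3(BJ)/def2-SVP, 5.5 eV, is larger than the gap from the HOMO of partner A to the LUMO of partner B at B3LYP-D3(BJ)/def2-SVP, 3.1 eV.

The geometry of the saddle point comes next. The optimised structure has C2-C7 at 2.48 Å at the transition state. The forecast of 2.55 Å for C2-C7 proved 0.07 Å too long, which counts as a hit. The other new bond shows C9-C5 at 2.40 Å. The forecast of 2.25 Å for C9-C5 proved 0.15 Å too short, which counts as a hit. Beside these lengths stand C2-C7 at 1.52 Å at the product end of the path and C9-C5 at 1.51 Å.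

How far have the bonds come? For this question, by bond order is meant the Wiberg bond order in the IAO basis, by charge the IAO charge, at B3LYP-D3(BJ)/def2-SVP. The bond order of C2-C7 at the transition state, 0.21, and that of C9-C5, 0.21, are about the same. C2-C7 stands at 20% of its change in bond order at the transition state, and C9-C5 stands at 21% of its change in bond order. On average the two forming bonds stand at 21% of their change in bond order. The bonds already present in the partners carry a C2-N4 bond order of 1.26, an N4-C9 bond order of 1.36 and a C7-C5 bond order of 2.46. Along the reaction coordinate, the path has a single stage. The blind forecast that the transition state would be early holds: the saddle point is early.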